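A: Look at what sits on the ring of `CO[C@@H:2]1[C:9](=O)[CH:7]=[C:5]1O[Si](C)(C)C`. C2 carries a methoxy group and a hydrogen, C9 is the carbonyl carbon, C7 carries a hydrogen, and C5 carries a trimethylsilyloxy group. The ring has four carbon atoms.

B: Which bonds have to change?

A: C9-C2 breaks and the ring opens. C9-C7 rises to a double bond, C5-C2 rises to a double bond, and C7-C5 drops to a single bond. The whole change is `CO[C@@H:2]1[C:9](=O)[CH:7]=[C:5]1O[Si](C)(C)C>>CO/[CH:2]=[C:5](\O[Si](C)(C)C)[CH:7]=[C:9]=O`.

B: Then where do the two paths part?

A: At the geometry of the new double bond between C5 and C2. The Z-alkene `CO/[CH:2]=[C:5](/[CH:7]=[C:9]=O)O[Si](C)(C)C` has the methoxy group and the silyloxy group on one side of that bond. The E-alkene `CO/[CH:2]=[C:5](\[CH:7]=[C:9]=O)O[Si](C)(C)C` has the methoxy group on the side of C7. The bonds are the same on both, and the paths go by these two names: the Z-alkene path and the E-alkene path.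

B: What would one expect from the structures alone?

A: The forecaster reasoned that the groups on C2 would turn in one of two senses as the bond broke. It reasoned that a methoxy group turning outward would give the Z-alkene, and that an inward turn would give the E-alkene. The forecaster argued that an oxygen lone pair on C2 would help the transition state best when aligned with the breaking bond and pointed away from the forming pi system. The forecaster thought that an inward methoxy group would bring its lone pair into repulsive overlap with the forming ketene orbitals and into contact with C7 and its hydrogen. It judged that the methoxy and silyloxy groups lying cis on the outward path would only trim the margin. The forecaster expected that the Z-alkene path would have the lower barrier, and it guessed a size for the gap. For the energies, the level is ωB97M-V/def2-TZVP//B3LYP-D3(BJ)/def2-SVP in the gas phase and the energies are given in electronic energy, unless something else is named; a barrier is counted from the reactant at its lowest located minimum. The blind forecast that the Z-alkene path would have the lower barrier holds: the barrier in electronic energy above the reactant at its lowest located minimum at ωB97M-V/def2-TZVP//B3LYP-D3(BJ)/def2-SVP in the gas phase on the E-alkene path, 38.7 kcal/mol, is higher than that on the Z-alkene path, 27.4 kcal/mol. As for the margin, the blind forecast of 5.0 kcal/mol for the gap by which the Z-alkene path would lie below the other, both barriers taken in electronic energy above the reactant at its lowest located minimum at ωB97M-V/def2-TZVP//B3LYP-D3(BJ)/def2-SVP in the gas phase, came out 6.3 kcal/mol too small.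

B: How do the two barriers stand against each other?

A: The barrier in electronic energy above the reactant at its lowest located minimum at ωB97M-V/def2-TZVP//B3LYP-D3(BJ)/def2-SVP in the gas phase of the Z-alkene path lies 11.3 kcal/mol below that of the E-alkene path, and the Z-alkene path is favoured over the E-alkene path, of the paths computed.

B: What about the breaking bond at the two saddle points?

A: C9-C2 at the E-alkene transition state, 2.15 Å, and that bond at the Z-alkene transition state, 2.12 Å, are about the same.

B: And how far along the change do those saddle points stand?

A: The bond orders are of Wiberg's kind, in the IAO basis, at B3LYP-D3(BJ)/def2-SVP, and the transition state is central in both paths.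

B: What do the two ends of the paths look like?

A: For the two products, the reaction energy in electronic energy between the separate, relaxed molecules of the two sides at ωB97M-V/def2-TZVP//B3LYP-D3(BJ)/def2-SVP in the gas phase on the E-alkene path, 5.5 kcal/mol, and that on the Z-alkene path, 5.4 kcal/mol, are about the same.

B: And at the geometry's own level?

A: There the barrier in electronic energy above the reactant at its lowest located minimum at B3LYP-D3(BJ)/def2-SVP in the gas phase on the Z-alkene path, 24.1 kcal/mol, is lower than that on the E-alkene path, 35.2 kcal/mol.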